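`C[Si](C)(C)C[N+:2]([CH-:1][CH:9]=[CH2:3])=[CH2:4]`

Around the reacting atoms of this molecule the substituents are few. Nitrogen N2 carries a trimethylsilylmethyl group, a methylene unit that links N2 to a silicon atom with three methyl groups, and this is the one substituent other than hydrogen on the reacting chain. N2 is also bonded to C4 and C1, and it bears a formal positive charge. C4 is a bare methylene end, joined to N2 by a double bond. C1 bears one hydrogen and a formal negative charge, and it is bonded to the vinyl group made up of C9 and C3. C9 stands between C1 and C3 and bears one hydrogen, and C3 is again a bare methylene end, joined to C9 by a double bond. The reaction as drawn runs `C[Si](C)(C)C[N+:2]([CH-:1][CH:9]=[CH2:3])=[CH2:4]>>C[Si](C)(C)C[N:2]1[CH:1]=[CH:9][CH2:3][CH2:4]1`. The step drawn here, read from left to right, is a 1,5-electrocyclisation of a C-vinyl azomethine ylide.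

In the reactant, the atoms C4, N2, C1, C9 and C3 make up an open chain with a methylene end at each terminus, and N2, C1 and C9 separate those two ends. C4-C3 forms between them. It is the one new bond of the step, and no bond breaks. Three bonds change their order in the same step: C1-C9 rises to a double bond, N2-C4 drops to a single bond, and C9-C3 drops to a single bond. C4 ends up bonded to N2 and C3, and C3 to C9 and C4. N2 keeps its three neighbours on both sides of the arrow: C1, C4 and the methylene unit of the trimethylsilylmethyl group. None of the bonds within that group changes. No hydrogen moves either: C1 and C9 keep one hydrogen each, C3 and C4 two each, so reactant and product are isomers. The product `C[Si](C)(C)C[N:2]1[CH:1]=[CH:9][CH2:3][CH2:4]1` carries no formal charges and holds a five-membered ring with one carbon-carbon double bond in it. That double bond lies between C1 and C9, next to N2, and the trimethylsilylmethyl group stands on the ring nitrogen N2.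

How far a bond has come means the share that it has made of its change in Wiberg bond order between the path's two ends; energies are electronic, at B3LYP-D3(BJ)/def2-SVP, in the gas phase, counted from the minimum at the reactant end of the path. The barrier comes to 12.1 kcal/mol, the reaction energy to -32.0 kcal/mol. At the saddle point C4-C3 measures 2.41 Å (bond order 0.46). The forming bond has come 35% of its way at the saddle point; the 95 steps of its class computed alike show a median of 31%, eight of ten between 30% and 33%: this step lies over the upper end of that span. Cut in two at their median reaction energy, -40.9 kcal/mol, these steps stand so: the more downhill half has its saddle points at a median of 31%, the other half at 32%: within a point of each other: in this class the two halves do not part; this step is of the less downhill half. Over 154 classes computed alike the classes' saddle points lie at a median of 26% in the most downhill third of the classes, by their median reaction energies (-108.0 kcal/mol to -35.0 kcal/mol), of 39% in the middle third and of 51% in the third at the uphill end (-10.0 kcal/mol to +38.3 kcal/mol); this step's class, at -40.9 kcal/mol, stands in the first third; for related steps textbooks know this direction, the more downhill the earlier the saddle point, as the Hammond postulate. Within 2 points of the median of this step's class: there lie eight of ten or more of its steps, and so much a next step of the class has to allow for.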